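`C[C@@:3]12C[C@@H]([N+](=O)[O-])[C@@H:7]([CH:2]=[N:6]1)[N:1]=[N:5]2`

Look at the two bridgehead carbons of this cage. C3 carries a methyl group and has three further neighbours: N5, N6 and a methylene carbon. C7 carries a hydrogen and is joined to N1, to C2 and to the ring carbon that holds the nitro group. That nitro carbon and the methylene carbon are bonded to each other, which gives a two-carbon bridge between C3 and C7. The second bridge is N5 and N1, joined by a double bond as drawn; the third is N6 and C2, also joined by a double bond as drawn. So the methyl group stands directly on C3, and the nitro group stands one atom away from C7.

The step as drawn is `C[C@@:3]12C[C@@H]([N+](=O)[O-])[C@@H:7]([CH:2]=[N:6]1)[N:1]=[N:5]2>>C[C:3]1=[N:6][CH:2]=[CH:7][C@H]([N+](=O)[O-])C1.[N:1]#[N:5]`.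

As drawn, from left to right, this step is a retro-Diels-Alder loss of dinitrogen from the bicyclic adduct of an azine and an alkene.

Comparing the two sides, two bonds break: C3-N5 and N1-C7. The atoms N1 and N5 leave as `N#N`. What stays behind is `C[C:3]1=[N:6][CH:2]=[CH:7][C@H]([N+](=O)[O-])C1`, which keeps a six-membered ring with the methyl and nitro groups still on it. In that ring C3-N6 rises to a double bond, C7-C2 rises to a double bond, and C2-N6 drops to a single bond. The bonds at the nitro carbon and at the methylene carbon are drawn alike on both sides.

Energies have to come from the calculation. Barriers are counted from the minimum at the reactant end of the path; unless something else is named they are given in electronic energy, in the gas phase, at B3LYP-D3(BJ)/def2-SVP. By bond order is meant the Wiberg bond order in the IAO basis, by charge the IAO charge.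

The bonds to watch are C3-N5 and N1-C7, the two that tie the nitrogens into the cage. At 4% of the stretch of the path in which the bonds change the electronic energy at B3LYP-D3(BJ)/def2-SVP in the gas phase is 2.0 kcal/mol above the minimum at the reactant end of the path, with C3-N5 at 1.60 Å (bond order 0.83), N1-C7 at 1.62 Å (0.83).

Where does the transition state lie? The transition state lies at 25% of the stretch of the path in which the bonds change. The climb to that point comes out as a 5.9 kcal/mol barrier in electronic energy above the minimum at the reactant end of the path at B3LYP-D3(BJ)/def2-SVP in the gas phase. Beside it stands a 9.1 kcal/mol barrier in electronic energy above the minimum at the reactant end of the path at ωB97M-V/def2-TZVP//B3LYP-D3(BJ)/def2-SVP in the gas phase.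

Do C3-N5 and N1-C7 let go one after the other, or do they go as a pair? Along the path N1-C7 and C3-N5 change together. Which of the two is ahead at the transition state? At the transition state, N1-C7 and C3-N5 are about equally far along. Where along the stretch does each bond reach the middle of its change? C3-N5 reaches half of its change at 34% of the stretch of the path in which the bonds change, and N1-C7 reaches half of its change at 33% of that stretch. How far have the two bonds got at the transition state? The two breaking bonds have made 36% of their change in bond order at the transition state, on average: by that measure (under 40% early, over 60% late) it is early; where it lies on the way, in per cent of the stretch, is another measure.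

C3-N5 and N1-C7 are the bonds to look at once more, now on the far side of the barrier. At 96% of the stretch of the path in which the bonds change the electronic energy at B3LYP-D3(BJ)/def2-SVP in the gas phase is 22.8 kcal/mol below the minimum at the reactant end of the path, with C3-N5 at 2.46 Å (bond order 0.05), N1-C7 at 2.50 Å (0.06).

The point at 96% of that stretch is not the path's end: its energy stands 13.5 kcal/mol above the minimum at the product end of the path. For the step as drawn, the calculation gives a reaction energy of -36.3 kcal/mol in electronic energy between the minima at the two ends of the path at B3LYP-D3(BJ)/def2-SVP in the gas phase.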